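`C(N(C(=O)n1ccc2ccc(C=O)nc12)c1[c:4]c(c(cn1)C#N)OC(C)C)[CH:8]=[CH2:2]`

How close do C4 and C2 stand at the transition state of this ring closure?

The step as drawn is `C(N(C(=O)n1ccc2ccc(C=O)nc12)c1[c:4]c(c(cn1)C#N)OC(C)C)[CH:8]=[CH2:2]>>c1c(C=O)nc2n(C(N3C[CH:8][CH2:2][c:4]4c3ncc(c4OC(C)C)C#N)=O)ccc2c1`. As drawn, the step is a six-membered ring closure by an aryl radical on an allyl group.

Which bonds change? C2-C4 forms, and C2-C8 turns into a single bond. No atom is lost. In the reactant, C4 carries the unpaired electron; in the product, C8 carries it.

Which groups stand around the reacting atoms? C4 is a ring carbon of the pyridine, and it has no hydrogen. One neighbour bears the isopropoxy group, and the other bears the amide nitrogen. That nitrogen holds the allyl group, whose methylene carbon is attached to C8, with C2 as the terminal carbon. The nitrogen also holds a carbonyl group, which links it to a fused two-ring system carrying an aldehyde group. The pyridine also has a cyano group, next to the isopropoxy carbon.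

What do the two changing bonds look like at the saddle point? The calculation returns C2-C4 measuring 2.28 Å at the saddle point, beside a C2-C8 distance of 1.35 Å at the saddle. For comparison, the allyl bond has C2-C8 measuring 1.32 Å at the reactant end of the path, and the product has a C2-C8 distance of 1.49 Å at the path's end. The new ring bond shows a C2-C4 separation of 1.50 Å in the path's last minimum.

What is the barrier, and where does the step finish? Both energies and geometries were computed with a neural network potential named OrbMol v2. As a convention, energies are gas-phase free energy (low modes treated after Grimme, at 298 K and 1 atm), measured from the path's first minimum. This ring closure has a barrier of 5.4 kcal/mol. The step comes with a -34.8 kcal/mol reaction energy, between the two end minima. The barrier belongs to a single initial conformer. The potential stands in for ωB97M-V/def2-TZVPD.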